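What happens, bond by bond, in the step `O=[C:1]=[CH:9]/[CH:6]=[CH:2]\[CH:4]=[CH:7]/Oc1ccccc1>>O=[C:1]1[CH:9]=[CH:6][CH:2]=[CH:4][C@@H:7]1Oc1ccccc1`, and how high is its barrier?

C1-C7 forms, and it is the one new bond of the step; no bond breaks outright. C1-C9, C6-C2 and C4-C7 each drop to a single bond, while C9-C6 and C2-C4 each rise to a double bond. The step drawn here, read from left to right, is a six-electron ring closure of a dienylketene to a cyclohexa-2,4-dienone. The reactant is an open chain, and the product holds a ring of six carbon atoms. C1 and C7 stand at the two ends of the reacting chain, so joining them closes the ring. C1 bears the oxygen of the ketene group and has no hydrogen. C9, C6, C2 and C4 carry one hydrogen each. C7 bears a hydrogen and the phenoxy group. The phenyl ring of that group takes no part in the drawn bond changes.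

Here, by bond order is meant the Wiberg bond order in the IAO basis, by charge the IAO charge, at B3LYP-D3(BJ)/def2-SVP. How far has C1-C7 come at the saddle point? And where do C9-C6, C2-C4, C1-C9, C6-C2 and C4-C7 stand there? The optimised saddle point has a single imaginary frequency of 656i cm-1 and C1-C7 measuring 2.12 Å at the transition state. The closed ring has C1-C7 measuring 1.54 Å at the product end of the path. The new bond carries a bond order of 0.36 for C1-C7 at the transition state, and C1-C7 stands at 38% of its change in bond order. The saddle point is early, and the path runs in one stage. The chain shows a bond order of 1.38 for C9-C6 at the transition state and a bond order of 1.39 for C2-C4. Beside them stand a bond order of 1.37 for C1-C9, a bond order of 1.43 for C6-C2 and a bond order of 1.39 for C4-C7.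

Does charge shift on the two atoms that join? The calculation locates a charge of 0.45 e on C1 at the reactant end of the path and a charge of 0.04 e on C7. Along the path come a charge of 0.37 e on C1 at the transition state and a charge of 0.00 e on C7.

How much energy does the step need, and where does it end? For this question, what follows is electronic energy at B3LYP-D3(BJ)/def2-TZVP on geometries from B3LYP-D3(BJ)/def2-SVP in the gas phase wherever nothing else is named, with each barrier counted from the minimum at the reactant end of the path. The ring closure needs a 19.0 kcal/mol barrier in electronic energy above the minimum at the reactant end of the path at B3LYP-D3(BJ)/def2-TZVP//B3LYP-D3(BJ)/def2-SVP in the gas phase. The step closes with a reaction energy in electronic energy between the minima at the two ends of the path at B3LYP-D3(BJ)/def2-TZVP//B3LYP-D3(BJ)/def2-SVP in the gas phase that comes to -17.1 kcal/mol.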